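The bonds to be made and broken can be named from the labels of `C1C[C:3](=[O+:1][O-:7])C1.N#CCC(CC#N)[SH:4]>>N#CCC(CC#N)[S:4][C:3]1([O:1][OH:7])CCC1`: C3-S4 and O7-H4 form, and S4-H4 breaks. As drawn, from left to right, this step is an addition of the S-H bond of a single thiol molecule across a carbonyl oxide, computed in the gas phase.

The carbonyl oxide `[O-:7][O+:1]=[C:3]1CCC1` is built on a four-membered ring of carbon atoms. One ring atom, C3, carries no hydrogen and stands in a double bond to O1; O1 bears a formal positive charge and is bonded in turn to O7, a terminal oxygen with a formal negative charge. The thiol `N#CCC([SH:4])CC#N` has S4 on a central carbon with one hydrogen, and that carbon carries two arms, each a methylene group ending in a cyano group. S4 bears H4. On the product side stands one molecule, `N#CCC(CC#N)[S:4][C:3]1([O:1][OH:7])CCC1`, in which the two reactants are joined. C3 is bonded there to S4, to O1 and to its two ring neighbours. C3-O1 drops to a single bond. H4 passes from S4 to O7, and the chain on C3 ends in a hydroperoxide group. The product carries no formal charges, and S4 links C3 to the central carbon of the former thiol.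

A reaction energy is the difference between the separate, relaxed molecules of the two sides; the geometries come from B3LYP-D3(BJ)/def2-SVP and stay the same at both levels; the comparison is of electronic energies in the gas phase. From B3LYP/def2-SVP to B3LYP-D3(BJ)/def2-SVP this step's reaction energy goes from -41.3 kcal/mol to -50.2 kcal/mol; the shift is -8.9 kcal/mol. Among the 92 steps counted for this class, the shift has its median at -8.5 kcal/mol; -9.9 kcal/mol to -7.4 kcal/mol holds eight of ten; this step is among those counted and lies inside that span. With a further step of this class in hand, take 8.5 kcal/mol off its reaction energy at B3LYP/def2-SVP to estimate the one at B3LYP-D3(BJ)/def2-SVP, give or take 1.4 kcal/mol (how far that span reaches from its median); the margin tells how well the one level can stand in for the other in this class, not how accurate either is. Applied to this step, the rule turns -41.3 kcal/mol into -49.8 kcal/mol (less 8.5 kcal/mol), against -50.2 kcal/mol at B3LYP-D3(BJ)/def2-SVP; the two values lie 0.4 kcal/mol apart, inside the margin; without the median shift the two values lie 8.9 kcal/mol apart.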